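`N#CC[C:9]1=[C:1](C(F)(F)F)[C@@H:6]2CC[C@H:7]1[C:3]2=[O:8]>>N#CC[C:9]1=[CH:7]CC[CH:6]=[C:1]1C(F)(F)F.[C-:3]#[O+:8]`

`CCC[C:9]1=[C:1](C(F)(F)F)[C@H:6]2CC[C@@H:7]1[C:3]2=[O:8]>>CCC[C:9]1=[CH:7]CC[CH:6]=[C:1]1C(F)(F)F.[C-:3]#[O+:8]`

Read from left to right, both reactions drawn here are of one class: each is a cheletropic loss of carbon monoxide from a cyclic ketone to a diene.

The same bicyclic ketone frame underlies both reactions: a six-membered carbon ring spanned by a one-carbon bridge, and that bridge is a carbonyl group. In the cyanomethyl member and the propyl member alike, the carbonyl carbon C3, double-bonded to O8, is joined to the two bridgeheads C6 and C7, each of which bears one hydrogen. Two methylene groups link C6 and C7 along one side of the ring. Along the other side lies the double bond C1-C9, with C1 bonded to C6 and C9 bonded to C7. C1 bears a trifluoromethyl group in both molecules. Two bonds break, C6-C3 and C7-C3. C6-C1 and C9-C7 each rise to a double bond, C3-O8 rises to a triple bond, and C1-C9 drops to a single bond. The one group that is changed stands on C9: a methylene carrying a cyano group in the cyanomethyl member, a straight three-carbon chain in the propyl member. C9 is the end of neither breaking bond; it is the direct neighbour of C7, an atom that loses its bond to C3. One product is carbon monoxide, made up of C3 and O8. The other is the remaining carbon ring, now a diene, with the trifluoromethyl group on C1 and the varied group on C9.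

No lower barrier is named where the two lie within 1.0 kcal/mol; every barrier below is an electronic energy in the gas phase; for either member a barrier is the height above the reactant at its lowest located minimum; the energies at both levels rest on the geometries optimised at B3LYP-D3(BJ)/def2-SVP. At M06-2X/def2-TZVP the barrier is 34.3 kcal/mol for the cyanomethyl member and 35.8 kcal/mol for the propyl member: the cyanomethyl member has the lower barrier, by 1.5 kcal/mol. At ωB97M-V/def2-TZVP, the cyanomethyl member has a barrier of 37.1 kcal/mol and the propyl member one of 38.6 kcal/mol; between the two lies a gap of 1.5 kcal/mol, the cyanomethyl member being the lower. The barriers move by +2.8 kcal/mol for the cyanomethyl member and by +2.8 kcal/mol for the propyl member between M06-2X/def2-TZVP and ωB97M-V/def2-TZVP; the gap, the propyl member's barrier less the cyanomethyl member's, stays at +1.5 kcal/mol: unchanged to the tenth. Taking the counted pairs of the class together, 320 pairs of 264 reactions, the median size of a barrier's move is 2.4 kcal/mol, that of a gap's move 0.2 kcal/mol; 0.4 kcal/mol or less is the move of eight gaps in ten; where the gap is called at M06-2X/def2-TZVP, in 144 pairs, the order holds at ωB97M-V/def2-TZVP in 123, turns in none and is too close to call in 21; this pair is one of those counted. As for a further pair of this class, the gap at M06-2X/def2-TZVP carries over to ωB97M-V/def2-TZVP as it is, within 0.4 kcal/mol in eight cases of ten; a single barrier is another matter: its median move, 2.4 kcal/mol, is at least twice the gap's, 0.2 kcal/mol; these numbers are on the change of level alone, not on how true either level is. The gap of this pair moves by 0.0 kcal/mol, which lies within the 0.4 kcal/mol that covers eight cases of ten; the order of the two holds, with the cyanomethyl member the lower at M06-2X/def2-TZVP as at ωB97M-V/def2-TZVP.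

How often such an estimate holds was counted on some computed cases of the class; for further cases it may hold less often.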